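The reaction `C=[C:9]([N:4]=O)/[C:2](C)=[N:3]/O>>C=[C:9]=[C:2](C)[N:3](O)[N:4]=O` starts from a molecule with a nitroso group on C9 and a hydroxyl group on N3. The bonds that change in this step: a nitrogen-nitrogen bond forms, a carbon-nitrogen bond breaks, a carbon-carbon single bond becomes a double bond and a carbon-nitrogen double bond becomes a single bond; the members of its class, steps that start from one molecule, drawn from a public data set and recomputed here, share this pattern. Membership goes by the changing bonds and by which of them share an atom, not by what else the molecule bears; the largest member has 9 non-hydrogen atoms. The reactant is an open chain, with no ring and no formal charge as drawn. C9 bears a methylene end through a double bond, the nitroso nitrogen N4 through a single bond, and C2 through a single bond. C2 carries a methyl group and is double-bonded to N3, and with its hydroxyl group N3 completes an oxime. N4 is double-bonded to its oxygen, and C9 is its only other neighbour. None of the four reacting atoms bears a hydrogen atom. The two nitrogen atoms are three bonds apart in the drawing, linked through C2 and C9. In the step the nitroso group passes from C9 to N3: the C9-N4 bond breaks and the N3-N4 bond forms. C2-C9 rises to a double bond and C2-N3 drops to a single bond. At the saddle point the reacting atoms N3, N4, C9 and C2 form a ring of four atoms. The product `C=[C:9]=[C:2](C)[N:3](O)[N:4]=O` is an allene, in which C9 bears two double bonds and no other group, and N3 bears C2, the hydroxyl group and N4 through single bonds. Counted from the minimum at the reactant end of the path: electronic energies, gas phase, geometries from B3LYP-D3(BJ)/def2-SVP throughout. This step's barrier is 45.6 kcal/mol at B3LYP/def2-SVP and 45.4 kcal/mol at B3LYP-D3(BJ)/def2-SVP: it moves by -0.2 kcal/mol. For that change the class's median is -0.4 kcal/mol over 67 steps computed alike; eight of ten lie between -1.0 kcal/mol and 0.0 kcal/mol; this step lies inside that span. In the median the class hardly moves, by -0.4 kcal/mol: what matters is the allowance; for a next step computed alike expect the barrier at B3LYP-D3(BJ)/def2-SVP within 0.6 kcal/mol of its barrier at B3LYP/def2-SVP plus the class's median: it held in eight of ten or more of these steps. For this step the sum of 45.6 kcal/mol and the median is 45.2 kcal/mol; the barrier at B3LYP-D3(BJ)/def2-SVP is 45.4 kcal/mol, 0.2 kcal/mol away, within the allowance; without the median the distance is 0.2 kcal/mol. The 67 steps counted include this step.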